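In `Cl[C:6]1=[CH:4]C[CH:1]=[CH:2]1` a chlorine atom sits on C6, right next to C4, and a methylene group links C4 to C1 across the ring. In `c1coc(C[CH:8]=[O:7])n1` the aldehyde carbon C8 bears a methylene group that joins it to an oxazole ring, and O7 is the carbonyl oxygen. The whole step is drawn as `Cl[C:6]1=[CH:4]C[CH:1]=[CH:2]1.c1coc(C[CH:8]=[O:7])n1>>Cl[C:6]1=[CH:2][C@H:1]2C[C@@H:4]1[O:7][C@H:8]2Cc1ncco1`. As drawn, from left to right, this step is a hetero-Diels-Alder reaction of a diene with a heterodienophile. C1-C8 and C4-O7 are the new bonds. C2-C6 rises to a double bond, while C1-C2, C6-C4 and C8-O7 each drop to a single bond. The reacting atoms form a ring of six atoms at the transition state, which is endo.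

The forecaster reasoned that the aldehyde is unactivated because the methylene group insulates the oxazole ring from the carbonyl. The forecaster judged that the chlorine would leave the reactivity of the diene almost unchanged. The forecaster argued that the strong and polarized pi bond of a carbonyl group makes it a poor dienophile, so the barrier should lie clearly above that of a typical alkene case. For the reaction energy, the forecaster reasoned that two pi bonds are traded for two new single bonds; it judged that the loss of the carbonyl pi bond would offset part of the gain, so the step should be moderately downhill.

For the numbers that come next, unless something else is named, an energy here is an electronic energy at ωB97M-V/def2-TZVP on geometries from B3LYP-D3(BJ)/def2-SVP in the gas phase and a barrier is counted from the separated molecules. The calculation gives a barrier that comes to 18.1 kcal/mol in electronic energy above the separated molecules at ωB97M-V/def2-TZVP//B3LYP-D3(BJ)/def2-SVP in the gas phase. The blind forecast of 27.0 kcal/mol for the barrier in electronic energy above the separated molecules at ωB97M-V/def2-TZVP//B3LYP-D3(BJ)/def2-SVP in the gas phase came out 8.9 kcal/mol too high.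

Zero-point energy is the vibrational energy that a molecule keeps even at absolute zero. With this term included, the step faces a barrier that comes to 20.6 kcal/mol in electronic energy with zero-point energy above the separated molecules at ωB97M-V/def2-TZVP//B3LYP-D3(BJ)/def2-SVP in the gas phase. The enthalpy scale shows a barrier that comes to 19.6 kcal/mol in enthalpy above the separated molecules at ωB97M-V/def2-TZVP//B3LYP-D3(BJ)/def2-SVP in the gas phase. On the free-energy scale the step faces a barrier that comes to 34.1 kcal/mol in free energy (harmonic, 1 atm) above the separated molecules at ωB97M-V/def2-TZVP//B3LYP-D3(BJ)/def2-SVP in the gas phase. A separate treatment of the low modes yields a barrier that comes to 34.9 kcal/mol in free energy (low modes after Grimme, 1 atm) above the separated molecules at ωB97M-V/def2-TZVP//B3LYP-D3(BJ)/def2-SVP in the gas phase. The change of standard state then leaves a barrier that comes to 32.2 kcal/mol in free energy (harmonic, 1 M) above the separated molecules at ωB97M-V/def2-TZVP//B3LYP-D3(BJ)/def2-SVP in the gas phase. The same change with the low-mode treatment leaves a barrier that comes to 33.0 kcal/mol in free energy (low modes after Grimme, 1 M) above the separated molecules at ωB97M-V/def2-TZVP//B3LYP-D3(BJ)/def2-SVP in the gas phase.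

A second starting point of the count yields a barrier that comes to 23.9 kcal/mol in electronic energy above the complex of the two partners at ωB97M-V/def2-TZVP//B3LYP-D3(BJ)/def2-SVP in the gas phase. The enthalpy scale on the same zero shows a barrier that comes to 24.0 kcal/mol in enthalpy above the complex of the two partners at ωB97M-V/def2-TZVP//B3LYP-D3(BJ)/def2-SVP in the gas phase. Free energy on this zero, with the molar standard state, comes out as a barrier that comes to 28.4 kcal/mol in free energy (harmonic, 1 M) above the complex of the two partners at ωB97M-V/def2-TZVP//B3LYP-D3(BJ)/def2-SVP in the gas phase.

Now the other end of the path. The path closes with a -8.8 kcal/mol reaction energy in electronic energy between the minima at the two ends of the path at ωB97M-V/def2-TZVP//B3LYP-D3(BJ)/def2-SVP in the gas phase. The same ends carry a -3.9 kcal/mol reaction energy in electronic energy between the minima at the two ends of the path at B3LYP-D3(BJ)/def2-SVP in the gas phase. The two sides carry a -14.7 kcal/mol reaction energy in electronic energy between the separate, relaxed molecules of the two sides at ωB97M-V/def2-TZVP//B3LYP-D3(BJ)/def2-SVP in the gas phase. The blind forecast of -9.0 kcal/mol for the reaction energy in electronic energy between the separate, relaxed molecules of the two sides at ωB97M-V/def2-TZVP//B3LYP-D3(BJ)/def2-SVP in the gas phase came out 5.7 kcal/mol too high.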